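Reading `COC(=O)[C@:8]12[C@@H](Cl)[C@H](C)[C@H:5]([CH:9]=[CH:6]1)[O:4][C:7]2=O>>COC(=O)[C:8]1=[CH:6][CH:9]=[CH:5][C@@H](C)[C@@H]1Cl.O=[C:7]=[O:4]` straight off the drawing, starting at the reacting atoms of the reactant. C8 has no hydrogen: it carries the methyl ester group and is joined to the carbonyl carbon C7, to the alkene carbon C6 and to a ring carbon with one chlorine and one hydrogen. C5 has one hydrogen and the ring oxygen O4, and is joined to the alkene carbon C9 and to a ring carbon with one methyl group and one hydrogen. Those two substituted carbons are bonded to each other. Worth keeping straight: C8 and C5 are linked three ways, through C6 and C9, through the two substituted carbons, and through C7 and O4. C7 and O4 form the lactone unit, an ester tied into the ring, with a carbonyl oxygen on C7. In the reaction, two bonds break, C8-C7 and C5-O4, and that lactone unit leaves as carbon dioxide, where O4-C7 rises to a double bond. In the remaining ring, C8-C6 and C9-C5 each rise to a double bond and C6-C9 drops to a single bond. The new hydrocarbon ring has six atoms and a diene. For this reaction's class there is a card (the numbers of one class's reactions, counted together), made from 42 reactions that we computed ourselves; as drawn, each is a retro-Diels-Alder loss of carbon dioxide from the bicyclic adduct of a 2-pyrone and an alkene; without exception they start from the adduct of a 2-pyrone and an (E)-1,2-disubstituted alkene. The level is ωB97M-V/def2-TZVP//B3LYP-D3(BJ)/def2-SVP in the gas phase, the energies are electronic, and a barrier counts from the minimum at the reactant end of the path. On the card the middle eight tenths of the barriers run from 35.5 kcal/mol to 39.2 kcal/mol, around a median of 38.3 kcal/mol. The card's test on itself: each member is left out in turn and given the median of the others; the mean absolute error is 1.2 kcal/mol, and 76% of the estimates lie within two kcal/mol. The other members' median gives this reaction 38.3 kcal/mol. This reaction's calculated barrier is 36.1 kcal/mol. This reaction's barrier falls inside the span of eight of ten of the card's barriers. The estimate missed by 2.2 kcal/mol, too high; that is larger than the card's mean error of 1.2 kcal/mol. At the saddle point, C8-C7 measures 1.77 Å to 1.89 Å in eight of ten of the card's reactions, 1.79 Å by the card's estimate and 1.86 Å in the calculation; C5-O4 measures 2.08 Å to 2.22 Å in eight of ten of the card's reactions, 2.18 Å by the card's estimate and 2.08 Å in the calculation.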